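Two groups flank the reacting atoms in `COC(OC)[C:6]([N-:3][N+:5]#[C:1]C)=[O:2]>>COC(OC)[c:6]1[n:3][n:5][c:1](C)[o:2]1`: a methyl group on C1 and a dimethoxymethyl group on C6. As drawn, from left to right, this step is a ring closure of an N-acyl nitrile imine to a 1,3,4-oxadiazole.

On the left stands an open-chain molecule with two formal charges. C1 is joined to N5 by a triple bond, N5 bears the positive charge, and N3, bonded to N5, bears the negative charge. N3 is also bonded to C6, the carbon of a carbonyl group whose oxygen is O2. The carbon attached to C6 holds one hydrogen and two methoxy groups. On the right stands a neutral molecule, a five-membered ring of two carbons, two nitrogens and one oxygen, with the methyl group and the dimethoxymethyl group as its two substituents. The one new bond is C1-O2, which closes the ring between the carbon of the former triple bond and the carbonyl oxygen. The drawing shows no bond gone. C6-O2 drops to a single bond, and N3-C6 rises to a double bond. C1-N5, a triple bond on the left, is a double bond on the right. The formal charges on N3 and N5 are absent from the product.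

The energies are electronic, in the gas phase; one set of geometries, optimised at B3LYP-D3(BJ)/def2-SVP, serves both levels; a reaction energy is the difference between the reactant and the product, each at its lowest located minimum. The reaction energy of this step is -37.0 kcal/mol at M06-2X/def2-TZVP, -40.6 kcal/mol at ωB97M-V/def2-TZVP; the shift is -3.6 kcal/mol. For this class (134 counted steps), the shift has its median at -3.3 kcal/mol; -3.6 kcal/mol to -3.1 kcal/mol holds eight of ten; this step, one of those counted, lies at the lower end of that span. On a further step of the class, the reaction energy at ωB97M-V/def2-TZVP is estimated as the one at M06-2X/def2-TZVP less 3.3 kcal/mol, give or take 0.3 kcal/mol (how far that span reaches from its median); such a margin covers the move from one level to the other and says nothing of the error left at the second. On this step: -37.0 kcal/mol less 3.3 kcal/mol gives -40.3 kcal/mol; the value computed at ωB97M-V/def2-TZVP is -40.6 kcal/mol; the difference, 0.3 kcal/mol, is inside the margin.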